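Which bonds change when this imidate rearranges, and what margin should I keep on its barrier?

Look at what the drawing puts on the reacting atoms: `Fc1ccc(/[CH:3]=[CH:8]/[CH2:9][O:1][C:7](C(Cl)(Cl)Cl)=[NH:2])cc1>>Fc1ccc([C@H:3]([NH:2][C:7](C(Cl)(Cl)Cl)=[O:1])[CH:8]=[CH2:9])cc1`.

The step drawn here, read from left to right, is a [3,3]-sigmatropic rearrangement of an allylic imidate to an amide (the Overman type).

In the reactant, C7 has three partners: a trichloromethyl group, N2 through a double bond, and O1 through a single bond. N2 bears one hydrogen. O1 links C7 to C9, a methylene carbon. C9 is joined to C8, and C8 shares a double bond with C3, drawn trans, with one hydrogen on each of these two alkene carbons. C3 also bears the para-fluorophenyl group, with the fluorine opposite the point of attachment. The chain C9, C8, C3 is the allylic unit: O1 sits on one end of it, and C3 is the other end.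

Now take the bonds one at a time. N2-C3 forms, a new bond from the nitrogen to the carbon bearing the aryl group. O1-C9 breaks. C7-O1 rises to a double bond, which makes C7 the carbonyl carbon of the amide. N2-C7 drops to a single bond. C9-C8 rises to a double bond, and C8-C3 drops to a single bond.

In the product, C3 has four different partners: N2, the para-fluorophenyl group, one hydrogen and C8. The product is drawn with one definite configuration at that carbon. C9 is the methylene end of a terminal vinyl group.

Barriers are told in electronic energy, at B3LYP-D3(BJ)/def2-SVP; barriers are heights above the reactant at its lowest located minimum; no structure was relaxed in a solvent model: each such model acts on the gas-phase geometries as they are.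

The barrier of this step is 26.4 kcal/mol in the gas phase, 25.6 kcal/mol in a conductor-like polarizable continuum model of toluene, a shift of -0.8 kcal/mol with the change of medium.

Among the steps counted for the class, 395 in all, the shifts centre on a median of -1.0 kcal/mol, with eight of ten inside -1.7 kcal/mol to -0.2 kcal/mol; this step is one of the counted; it lies within that span.

With a further step of the class in view, take 1.0 kcal/mol off its barrier in the gas phase to estimate the one in the conductor-like model of toluene; the margin that goes with the estimate is 0.8 kcal/mol (so far does the span reach from its median); the margin tells how well the one medium's barrier can stand in for the other's, nothing on the continuum model's accuracy; with 0.8 kcal/mol of margin on 1.0 kcal/mol, eight cases of ten share the sign of the shift, while its size runs from -1.7 kcal/mol to -0.2 kcal/mol.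

On the present step 26.4 kcal/mol less 1.0 kcal/mol comes out at 25.4 kcal/mol, beside 25.6 kcal/mol computed in the conductor-like model of toluene; the two lie 0.2 kcal/mol apart, inside the margin; with nothing taken off the gap would be 0.8 kcal/mol.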